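The groups on and next to the reacting atoms can be read off the drawn reaction, `[CH:9]#[N+:3][CH2-:4].N#C[C:2]1=[CH:1]CCC1>>N#C[C@:2]12CCC[C@H:1]1[CH2:4][N:3]=[CH:9]2`. As drawn, from left to right, this step is a 1,3-dipolar cycloaddition of a nitrile ylide to an alkene.

The ylide carries no substituent at either end: C9 bears one hydrogen and C4 bears two. Between these two carbons stands N3, with the formal positive charge, while the formal negative charge is drawn on C4. A triple bond joins C9 to N3, and a single bond joins C4 to N3.

The alkene partner is a cyclopentene, and its double bond joins the ring atoms C2 and C1. C2 bears the cyano group, the one substituent on the ring, and has no hydrogen. C1, next to it, bears one hydrogen. Each of these two carbons is also bonded to a methylene group of the ring, and a third methylene group lies between those two.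

Reading across the arrow, two bonds form: C9-C2 and C4-C1. The drawn pairing puts the hydrogen-bearing end C9 on the cyano-bearing C2, and the methylene end C4 on C1. C2-C1 drops to a single bond.

The product holds a new five-membered ring with one nitrogen in it, and this ring shares C2-C1 with the old carbocycle. In the new ring, C2 is a stereocentre with four carbon neighbours, the cyano carbon among them, and C1 is a stereocentre that retains its hydrogen. The formal charges are gone, and a carbon-nitrogen double bond stands where the ylide had its triple bond.

Both barriers count from the separated molecules, at B3LYP-D3(BJ)/def2-SVP, with geometries and harmonic frequencies of that level, as ideal gases at 298.15 K and 1 atm each; in this class two molecules meet at the saddle point. The Gibbs free energy of activation is the electronic barrier plus the changes in zero-point energy and thermal enthalpy, plus the entropy term, which is minus the temperature times the change in entropy. The barrier goes from 2.5 kcal/mol in electronic energy to 16.2 kcal/mol in free energy: by +13.7 kcal/mol. The entropy term alone comes to +12.9 kcal/mol: at the saddle point two molecules move as one unit, and free motion has turned into vibration. Over 104 counted reactions of the class: a median of +13.2 kcal/mol, +12.6 kcal/mol to +13.8 kcal/mol for four in five; here it lies inside that range. Adding 13.2 kcal/mol to the electronic barrier of each of these reactions gave the one in free energy to within 0.6 kcal/mol in at least four cases in five: the margin to keep. Here: 2.5 kcal/mol plus 13.2 kcal/mol makes 15.7 kcal/mol, against 16.2 kcal/mol computed: 0.5 kcal/mol apart, inside the margin.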